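Question: for the fragmentation `O[CH2:9][C:2]1([CH2:6][OH:5])CO1>>O/[CH:9]=[C:2]1/CO1.[H][H].[O:5]=[CH2:6]`, state which bonds change, and say what barrier each of the available levels of theory assigns to the one located saddle point.

Answer. Three bonds break: C9-H9 breaks, O5-H5 breaks and C6-C2 breaks. One new bond, H5-H9, forms. Read from the drawn structures, C2-C9 rises to a double bond and O5-C6 rises to a double bond. The reactant `O[CH2:9][C:2]1([CH2:6][OH:5])CO1` is an epoxide whose quaternary ring carbon C2 carries two hydroxymethyl arms. One arm gives up the hydrogen H9 from its carbon C9. The other arm gives up the hydroxyl hydrogen H5 and then leaves as a whole. The products are the enol `O/[CH:9]=[C:2]1/CO1`, which keeps the three-membered ring as drawn, dihydrogen `[H][H]` and formaldehyde `[CH2:6]=[O:5]`. At the saddle point the reacting atoms C2, C9, H9, H5, O5 and C6 form a ring of six atoms.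

Two things are open. How high is the barrier of such a step? How does the number depend on the level chosen to evaluate it?

A convention is needed for the energies: what follows is electronic energy at B3LYP-D3(BJ)/def2-SVP in the gas phase wherever nothing else is named, with each barrier counted from the minimum at the reactant end of the path. The saddle point and the minima on both sides were optimised at that level, and every other level is a single point on those structures. For the geometry's own level the calculation finds a barrier in electronic energy above the minimum at the reactant end of the path at B3LYP-D3(BJ)/def2-SVP in the gas phase that comes to 88.4 kcal/mol. The accompanying energy balance is a reaction energy of 57.6 kcal/mol in electronic energy between the minima at the two ends of the path at B3LYP-D3(BJ)/def2-SVP in the gas phase.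

The nearest relative by name comes next. It yields a barrier in electronic energy above the minimum at the reactant end of the path at B3LYP/def2-SVP//B3LYP-D3(BJ)/def2-SVP in the gas phase that comes to 88.7 kcal/mol. Between these two, at B3LYP-D3(BJ)/def2-SVP, in electronic energy, the D3(BJ) dispersion term moves the barrier, counted from the minimum at the reactant end of the path, by 0.3 kcal/mol, which counts as about the same. For the balance of the step the calculation has a reaction energy of 56.3 kcal/mol in electronic energy between the minima at the two ends of the path at B3LYP/def2-SVP//B3LYP-D3(BJ)/def2-SVP in the gas phase.

Next come the two levels with the triple-zeta basis set. With the former of them the result is a barrier in electronic energy above the minimum at the reactant end of the path at M06-2X/def2-TZVP//B3LYP-D3(BJ)/def2-SVP in the gas phase that comes to 99.3 kcal/mol. Against the geometry's own level, in electronic energy in the gas phase, the change from B3LYP-D3(BJ)/def2-SVP to M06-2X/def2-TZVP//B3LYP-D3(BJ)/def2-SVP raises the barrier, counted from the minimum at the reactant end of the path, by 10.9 kcal/mol. Its value for the balance is a reaction energy of 61.7 kcal/mol in electronic energy between the minima at the two ends of the path at M06-2X/def2-TZVP//B3LYP-D3(BJ)/def2-SVP in the gas phase.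

The remaining level returns a barrier in electronic energy above the minimum at the reactant end of the path at ωB97M-V/def2-TZVP//B3LYP-D3(BJ)/def2-SVP in the gas phase that comes to 98.0 kcal/mol. Beside this stands a reaction energy of 61.5 kcal/mol in electronic energy between the minima at the two ends of the path at ωB97M-V/def2-TZVP//B3LYP-D3(BJ)/def2-SVP in the gas phase. As for the shift, in electronic energy in the gas phase, the change from B3LYP-D3(BJ)/def2-SVP to ωB97M-V/def2-TZVP//B3LYP-D3(BJ)/def2-SVP raises the barrier, counted from the minimum at the reactant end of the path, by 9.7 kcal/mol.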